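Start with what sits on the reacting atoms. In the nitrile imine `CC(C)(C)[C:5]#[N+:2][N-:1]C` the carbon end C5 carries a tert-butyl group, the nitrogen end N1 carries a methyl group, and N2 stands between them. In methyl vinyl ether `CO[CH:9]=[CH2:7]` the methoxy group sits on C9, while C7 is a bare methylene end. Each molecule has two different ends, and there are two ways to join them. Either way the product is a five-membered ring.

One way is the substituted carbon at nitrogen path, `CC(C)(C)[C:5]#[N+:2][N-:1]C.CO[CH:9]=[CH2:7]>>CO[C@@H:9]1[N:1](C)[N:2]=[C:5](C(C)(C)C)[CH2:7]1`: C5-C7 forms and N1-C9 forms. The methoxy-bearing carbon ends up bonded to nitrogen. The other way is the substituted carbon at carbon path, `CC(C)(C)[C:5]#[N+:2][N-:1]C.CO[CH:9]=[CH2:7]>>CO[C@H:9]1[C:5](C(C)(C)C)=[N:2][N:1](C)[CH2:7]1`: C5-C9 forms and N1-C7 forms. The methoxy-bearing carbon then ends up bonded to the carbon that holds the tert-butyl group. On both paths C7-C9 drops to a single bond, and C5-N2 goes from triple as drawn to a double bond.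

Before any number, the forecaster reasoned that the methoxy group would push density onto C7. It reasoned that C7 would then be the most nucleophilic site of the vinyl ether. The forecaster thought that C5 would be the electrophilic end of the nitrile imine and N1 the nucleophilic end. The forecaster argued that C5 with C7 and N1 with C9 would be the matched pairing. It reasoned that the other pairing would join two electron-rich ends and would give a mismatched transition state. The forecaster argued that the tert-butyl and methoxy groups would stand on adjacent forming centres in that other pairing. It judged that the bare methylene end would keep the tert-butyl group clear in the matched pairing. The forecaster expected that these two preferences would reinforce each other. The forecaster expected that the substituted carbon at nitrogen path would have the lower barrier, and that the two barriers would stand clearly apart.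

The level is ωB97M-V/def2-TZVP//B3LYP-D3(BJ)/def2-SVP in the gas phase, the energies are given in electronic energy and a barrier is counted from the separated molecules, unless something else is named. The blind forecast that the substituted carbon at nitrogen path would have the lower barrier holds: the barrier in electronic energy above the separated molecules at ωB97M-V/def2-TZVP//B3LYP-D3(BJ)/def2-SVP in the gas phase on the substituted carbon at carbon path, 8.8 kcal/mol, is higher than that on the substituted carbon at nitrogen path, 7.1 kcal/mol. On the size of the separation, the blind forecast of 4.0 kcal/mol for the gap by which the substituted carbon at nitrogen path would lie below the other, both barriers taken in electronic energy above the separated molecules at ωB97M-V/def2-TZVP//B3LYP-D3(BJ)/def2-SVP in the gas phase, came out 2.3 kcal/mol too large.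

Now follow each path to its saddle point, where the reacting atoms form a ring of five atoms. By bond order is meant the Wiberg bond order in the IAO basis, by charge the IAO charge, at B3LYP-D3(BJ)/def2-SVP. How far have the new bonds come? C5-C7 has made 27% of its change in bond order at the transition state of the substituted carbon at nitrogen path, and N1-C9 has made 20% of its change in bond order. For the rival pairing, C5-C9 has made 29% of its change in bond order at the transition state of the substituted carbon at carbon path, and N1-C7 has made 26% of its change in bond order. The transition state is early in both paths.

In the calculation, the substituted carbon at nitrogen path is favoured over the substituted carbon at carbon path, of the paths computed. Put as a gap, the barrier in electronic energy above the separated molecules at ωB97M-V/def2-TZVP//B3LYP-D3(BJ)/def2-SVP in the gas phase of the substituted carbon at carbon path lies 1.7 kcal/mol above that of the substituted carbon at nitrogen path.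

Charges let the two saddle points be set side by side, one atom at a time. At the carbon end of the nitrile imine, the charge on C5 at the transition state of the substituted carbon at nitrogen path, 0.01 e, and that at the transition state of the substituted carbon at carbon path, 0.01 e, are about the same. At the nitrogen end, the charge on N1 at the transition state of the substituted carbon at carbon path, -0.22 e, is more positive than that at the transition state of the substituted carbon at nitrogen path, -0.25 e. The two carbons of the vinyl ether carry -0.39 e on C7 at the transition state of the substituted carbon at nitrogen path and 0.08 e on C9. In the rival pairing the same two carbons carry -0.35 e on C7 at the transition state of the substituted carbon at carbon path and 0.04 e on C9.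

Beyond the saddle points stand the two drawn products, `CO[C@H]1CC(C(C)(C)C)=NN1C` and `CO[C@@H]1CN(C)N=C1C(C)(C)C`. The reaction energy in electronic energy between the separate, relaxed molecules of the two sides at ωB97M-V/def2-TZVP//B3LYP-D3(BJ)/def2-SVP in the gas phase on the substituted carbon at nitrogen path, -70.9 kcal/mol, is lower than that on the substituted carbon at carbon path, -65.8 kcal/mol.

Beside the barriers already given stands a second pair: the barrier in electronic energy above the separated molecules at B3LYP-D3(BJ)/def2-SVP in the gas phase on the substituted carbon at nitrogen path, 2.8 kcal/mol, is lower than that on the substituted carbon at carbon path, 4.6 kcal/mol.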